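`COC(=O)[N:5]=[N+:3]=[N-:7].C1CC1[CH:4]=[CH2:1]`

Take the ring of five atoms that the reacting atoms form at the saddle point of this step: N5, N3, N7, C1 and C4, in the reaction `COC(=O)[N:5]=[N+:3]=[N-:7].C1CC1[CH:4]=[CH2:1]>>COC(=O)[N:5]1[N:3]=[N:7][CH2:1][C@H:4]1C1CC1`. What can you read off the drawing before any energy comes in? On the left stand two molecules, the azide `COC(=O)[N:5]=[N+:3]=[N-:7]` and the alkene `[CH2:1]=[CH:4]C1CC1`. In the azide, N5 carries the ester group, and N7 is the far end of the nitrogen chain. In the alkene, C4 carries the cyclopropyl ring, and C1 is the methylene end. Which bonds must form? Two of them: N5-C4 and N7-C1. On the right of the drawing, N5-N3 drops to a single bond, and C4-C1 drops to a single bond as well. The cyclopropyl ring on C4 stands unchanged in the drawing.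

The step drawn here, read from left to right, is a 1,3-dipolar cycloaddition of an azide to an alkene.

So what does the climb to the saddle point cost you, and how far does that figure differ from one level to another? And what about the energy of the whole step? For the energies, unless something else is named, barriers are counted from the separated molecules and given in electronic energy, in the gas phase, at B3LYP-D3(BJ)/def2-SVP. The saddle point and the minima on both sides were optimised at B3LYP-D3(BJ)/def2-SVP, which makes it the geometry's own level. Each other level here is a single point on those same geometries.

Start with the geometry's own level. The calculation gives a barrier of 11.7 kcal/mol at B3LYP-D3(BJ)/def2-SVP in the gas phase, in electronic energy, above the separated molecules. For the step as a whole you have a reaction energy of -29.9 kcal/mol at B3LYP-D3(BJ)/def2-SVP in the gas phase, in electronic energy, between the separate, relaxed molecules of the two sides.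

Next, keep the geometries and change the basis set alone. What do you get with B3LYP-D3(BJ)/def2-TZVP? This single point yields a barrier of 15.8 kcal/mol at B3LYP-D3(BJ)/def2-TZVP//B3LYP-D3(BJ)/def2-SVP in the gas phase, in electronic energy, above the separated molecules. Beside it stands a reaction energy of -22.8 kcal/mol at B3LYP-D3(BJ)/def2-TZVP//B3LYP-D3(BJ)/def2-SVP in the gas phase, in electronic energy, between the separate, relaxed molecules of the two sides. Set against B3LYP-D3(BJ)/def2-SVP, B3LYP-D3(BJ)/def2-TZVP//B3LYP-D3(BJ)/def2-SVP raises the barrier, counted from the separated molecules, by 4.1 kcal/mol; both barriers are in electronic energy in the gas phase.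

The remaining level differs in both functional and basis set. What does it give on the same geometries? You find a barrier of 18.0 kcal/mol at ωB97X-D/6-311+G(d,p)//B3LYP-D3(BJ)/def2-SVP in the gas phase, in electronic energy, above the separated molecules. The step as a whole comes out with a reaction energy of -32.9 kcal/mol at ωB97X-D/6-311+G(d,p)//B3LYP-D3(BJ)/def2-SVP in the gas phase, in electronic energy, between the separate, relaxed molecules of the two sides. Set against B3LYP-D3(BJ)/def2-SVP, ωB97X-D/6-311+G(d,p)//B3LYP-D3(BJ)/def2-SVP raises the barrier, counted from the separated molecules, by 6.3 kcal/mol; both barriers are in electronic energy in the gas phase.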